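Notes to self on the two ways out of `C[C:2]([C:5]#[N:4])=[C:7](N)[NH2:1]`. Start with what is drawn. The molecule is an alkene. One alkene carbon, C2, carries a methyl group and a cyano group; the cyano carbon is C5 and its nitrogen is N4. The other alkene carbon, C7, carries two amino groups, and one of those nitrogens is N1. So every reacting atom sits on the double bond or in a group next to it, and the fork is about what the cyano group does.

Path 1 written out is `C[C:2]([C:5]#N)=[C:7](N)[NH2:1]>>C[C:2]#[C:7]N.N#[C:5][NH2:1]`. Here C2-C5 breaks and C7-N1 breaks, while N1-C5 forms. The amino nitrogen is handed over to the cyano carbon, and the molecule falls apart into `C[C:2]#[C:7]N` and `N#[C:5][NH2:1]`. The reacting atoms C2, C5, N1 and C7 make up a ring of four atoms at the transition state.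

Path 2 is `C[C:2](=C(N)N)[C:5]#[N:4]>>C[C@:2]1(C(N)=[NH2+])[N:4]=[C-:5]1`. Only one new bond is drawn: C2-N4 forms. Nothing is drawn as cleaved, and the molecule stays in one piece as `C[C@@:2]1(C(N)=[NH2+])[C-:5]=[N:4]1`, where a small ring of C2, C5 and N4 carries a formal negative charge on C5 and the diamino end carries the formal positive charge. At the transition state the reacting atoms form a ring of three atoms.

What would one say from the structures alone? The forecaster reasoned that path 1 has to squeeze four atoms into a small ring while two sigma bonds are partly cleaved and the new pi system is only partly there. It reasoned that orbital phase works against such a motion, and it expected the fragments to lie above the starting alkene and so to push the barrier up further. For path 2 the forecaster thought that a single bond formation without any cleavage should be the gentler demand. It also expected the charge-separated small-ring product to keep that barrier large. The forecaster expected that path 2 would have the lower barrier, and it guessed a definite margin between the two.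

Conventions before any energy: the level is ωB97M-V/def2-TZVP//B3LYP-D3(BJ)/def2-SVP in the gas phase and the energies are given in electronic energy, unless something else is named; a barrier is counted from the minimum at the reactant end of the path. On which barrier is which, the blind forecast that path 2 would have the lower barrier holds: the barrier in electronic energy above the minimum at the reactant end of the path at ωB97M-V/def2-TZVP//B3LYP-D3(BJ)/def2-SVP in the gas phase on path 1, 97.6 kcal/mol, is higher than that on path 2, 58.6 kcal/mol. As for the size of the separation, the blind forecast of 13.0 kcal/mol for the gap by which path 2 would lie below the other, both barriers taken in electronic energy above the minimum at the reactant end of the path at ωB97M-V/def2-TZVP//B3LYP-D3(BJ)/def2-SVP in the gas phase, came out 26.0 kcal/mol too small.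

Now the saddle points themselves. For bond progress and charges, charges are IAO charges and bond orders are Wiberg bond orders in the IAO basis, at B3LYP-D3(BJ)/def2-SVP. The optimised structure for the fragmentation shows 1.52 Å for N1-C5 and 1.55 Å for C2-C5 and 2.14 Å for C7-N1 at the transition state of path 1. For the sequence inside that ring, at the transition state of path 1, C7-N1 is further along than C2-C5, and C7-N1 and N1-C5 are about equally far along at the transition state of path 1. Along the path as a whole, the transition state of path 1 is central. The migrating nitrogen appears as N1 with a charge of -0.50 e at the transition state of path 1, next to C5 with a charge of 0.14 e.

Turning to the ring closure, the calculation finds C2-N4 at 1.96 Å at the transition state of path 2. Its two bonding ends are N4 with a charge of -0.18 e and C2 with a charge of -0.05 e. On where this saddle point lies, the transition state of path 2 is early.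

How do the two ends of each path compare in energy? In the computed energies, the reaction energy in electronic energy between the minima at the two ends of the path at ωB97M-V/def2-TZVP//B3LYP-D3(BJ)/def2-SVP in the gas phase on path 1, 51.0 kcal/mol, is higher than that on path 2, 48.6 kcal/mol.

For a check at the level of the geometries, path 1 has a 93.6 kcal/mol barrier in electronic energy above the minimum at the reactant end of the path at B3LYP-D3(BJ)/def2-SVP in the gas phase on path 1. Path 2 comes to a 61.6 kcal/mol barrier in electronic energy above the minimum at the reactant end of the path at B3LYP-D3(BJ)/def2-SVP in the gas phase on path 2.

The line to remember from the common zero: the barrier in electronic energy above the minimum at the reactant end of the path at ωB97M-V/def2-TZVP//B3LYP-D3(BJ)/def2-SVP in the gas phase of path 2 lies 39.0 kcal/mol below that of path 1. Overall verdict of the calculation: path 2 is favoured over path 1, of the paths computed.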